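Two bonds have to be made in `C[N+:2]#[C-:9].CS[c:5]1[n:6][n:1][c:7](SC)[n:4][n:10]1>>CS[C@:5]12/[C:9](=[N:2]\C)[C@:7](SC)([N:1]=[N:6]1)[N:4]=[N:10]2`, C9-C5 and C9-C7, and the drawing breaks none. Both new bonds end at C9, the terminal carbon of `[C-:9]#[N+:2]C`, whose link to N2 is drawn as a triple bond on the left and as a double bond on the right. In `CS[c:5]1[n:6][n:1][c:7](SC)[n:4][n:10]1`, C5 and C7 are opposite members of the six-membered ring, and each carries a methylthio group. The six ring atoms C5, N6, N1, C7, N4 and N10 stay linked, but the drawn bonds among them change. N1-N6 and N10-N4 each rise to a double bond, while C5-N6, C5-N10, C7-N1 and N4-C7 each drop to a single bond. In `CN=C1[C@]2(SC)N=N[C@@]1(SC)N=N2`, C9 bridges C5 and C7, and two five-membered rings share these three carbons: one runs through N6 and N1, the other through N10 and N4. N2 keeps its methyl group.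

The step drawn here, read from left to right, is a [4+1] cycloaddition of an isocyanide to a 1,2,4,5-tetrazine.

The saddle point and the minima on both sides were optimised at B3LYP-D3(BJ)/def2-SVP, and each further level discussed here is a single point on those structures. How high does the saddle point stand above the separated molecules? By how much does that number differ from level to level? And what sign does the reaction energy carry at each of them?

For the energies that follow, the level is B3LYP-D3(BJ)/def2-SVP in the gas phase and the energies are given in electronic energy, unless something else is named; a barrier is counted from the separated molecules. The optimisation level itself gives a barrier in electronic energy above the separated molecules at B3LYP-D3(BJ)/def2-SVP in the gas phase that comes to 17.5 kcal/mol. The first of the single points yields a barrier in electronic energy above the separated molecules at B3LYP-D3(BJ)/6-31G(d)//B3LYP-D3(BJ)/def2-SVP in the gas phase that comes to 15.5 kcal/mol. A second single point returns a barrier in electronic energy above the separated molecules at M06-2X/6-31G(d)//B3LYP-D3(BJ)/def2-SVP in the gas phase that comes to 16.3 kcal/mol. The third provides a barrier in electronic energy above the separated molecules at PBE0-D3(BJ)/def2-SVP//B3LYP-D3(BJ)/def2-SVP in the gas phase that comes to 10.9 kcal/mol. The series closes with a barrier in electronic energy above the separated molecules at PBE0-D3(BJ)/def2-TZVP//B3LYP-D3(BJ)/def2-SVP in the gas phase that comes to 14.1 kcal/mol.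

Now the two ends of the step, the bridged product set against its two starting molecules. The optimisation level gives a reaction energy of 2.5 kcal/mol in electronic energy between the separate, relaxed molecules of the two sides at B3LYP-D3(BJ)/def2-SVP in the gas phase. In the same order of single points, the calculation next supplies a reaction energy of -1.6 kcal/mol in electronic energy between the separate, relaxed molecules of the two sides at B3LYP-D3(BJ)/6-31G(d)//B3LYP-D3(BJ)/def2-SVP in the gas phase. Then comes a reaction energy of -1.9 kcal/mol in electronic energy between the separate, relaxed molecules of the two sides at M06-2X/6-31G(d)//B3LYP-D3(BJ)/def2-SVP in the gas phase. The third single point yields a reaction energy of -6.9 kcal/mol in electronic energy between the separate, relaxed molecules of the two sides at PBE0-D3(BJ)/def2-SVP//B3LYP-D3(BJ)/def2-SVP in the gas phase. The last entry in the series is a reaction energy of -4.2 kcal/mol in electronic energy between the separate, relaxed molecules of the two sides at PBE0-D3(BJ)/def2-TZVP//B3LYP-D3(BJ)/def2-SVP in the gas phase.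

There remains the barrier at each single point, set against the barrier at the level of the optimisation. For the first single point, in electronic energy in the gas phase, the change from B3LYP-D3(BJ)/def2-SVP to B3LYP-D3(BJ)/6-31G(d)//B3LYP-D3(BJ)/def2-SVP lowers the barrier, counted from the separated molecules, by 2.0 kcal/mol. For the second, in electronic energy in the gas phase, the change from B3LYP-D3(BJ)/def2-SVP to M06-2X/6-31G(d)//B3LYP-D3(BJ)/def2-SVP lowers the barrier, counted from the separated molecules, by 1.2 kcal/mol. For the third, in electronic energy in the gas phase, the change from B3LYP-D3(BJ)/def2-SVP to PBE0-D3(BJ)/def2-SVP//B3LYP-D3(BJ)/def2-SVP lowers the barrier, counted from the separated molecules, by 6.6 kcal/mol. For the fourth, in electronic energy in the gas phase, the change from B3LYP-D3(BJ)/def2-SVP to PBE0-D3(BJ)/def2-TZVP//B3LYP-D3(BJ)/def2-SVP lowers the barrier, counted from the separated molecules, by 3.4 kcal/mol.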